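An ethyl group on one nitrogen, a methyl group and an acetyl group on the other, and a pyridine ring on the carbon between the two: these are the groups around the reacting atoms in `CC/[N:1]=[C:6](\c1cccnc1)[N:3](C)[C:7](C)=O>>CC[N:1](/[C:6](c1cccnc1)=[N:3]/C)[C:7](C)=O`. The step drawn here, read from left to right, is a 1,3-shift of an acyl group between the two nitrogens of an amidine.

The reactant, `CC/[N:1]=[C:6](\c1cccnc1)[N:3](C)[C:7](C)=O`, has C6 as its central carbon. C6 carries a double bond to N1, a single bond to N3, and the pyridine ring. That ring has six members, one of them a nitrogen, and it is joined to C6 through a ring carbon with a single ring carbon between it and the ring nitrogen. N1 carries the ethyl group and has no other substituent. N3 carries three groups: C6, its methyl group, and the acetyl group, attached through C7. C7 is the carbonyl carbon of that acetyl group, with a double bond to oxygen and a methyl group of its own. Counted along the chain, C7 lies three bonds from N1. Neither amidine nitrogen carries a hydrogen.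

C7-N3 breaks and C7-N1 forms, and the acetyl group passes intact from one nitrogen to the other. N3-C6 rises to a double bond, and C6-N1 drops to a single bond. The product, `CC[N:1]([C:7](C)=O)/[C:6](=[N:3]/C)c1cccnc1`, is an isomer of the reactant: N1 now bears the ethyl group, the acetyl group and C6, while N3 bears its methyl group and a double bond to C6.

Both barriers are electronic energies in the gas phase, counted from the reactant at its lowest located minimum, on geometries from B3LYP-D3(BJ)/def2-SVP. Between B3LYP-D3(BJ)/def2-SVP and ωB97M-V/def2-TZVP this step's barrier moves by +1.3 kcal/mol: from 30.2 kcal/mol to 31.5 kcal/mol. Over 51 steps of the class, computed alike, that change has a median of +1.4 kcal/mol; its middle eight tenths run from +0.8 kcal/mol to +2.0 kcal/mol: this step lies inside that span. The barrier at B3LYP-D3(BJ)/def2-SVP with the class's median added came within 0.6 kcal/mol of the barrier at ωB97M-V/def2-TZVP in eight of ten or more of these steps: allow for as much on a next step of the class. For this step too the sum came within the allowance: 31.6 kcal/mol, 0.1 kcal/mol from its barrier at ωB97M-V/def2-TZVP; with nothing added the two barriers lie 1.3 kcal/mol apart; this step is one of the 51 steps counted.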